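`O=c1o[cH:8][cH:5][cH:2][c:9]1Cl.c1csc([C:1]#[CH:7])c1>>O=C1O[C@@H:8]2[CH:5]=[CH:2][C@@:9]1(Cl)[C:1](c1cccs1)=[CH:7]2`

`O=c1o[cH:8][cH:5][cH:2][c:9]1Cl.CC(C)(C)[C:1]#[CH:7]>>CC(C)(C)[C:1]1=[CH:7][C@@H:8]2OC(=O)[C@@:9]1(Cl)[CH:2]=[CH:5]2`

The two reactions shown share their class: either one, taken from left to right as drawn, is a Diels-Alder reaction of a 2-pyrone with an alkyne.

The 2-thienyl member and the tert-butyl member start from the same pyrone: a six-membered ring that runs from the ring oxygen through C8, C5, C2 and C9 to the carbonyl carbon and back to the oxygen, with chlorine on C9. Beside it on each left-hand side stands a terminal alkyne, with C1 triply bonded to C7 and hydrogen on C7. Each right-hand side is one molecule with two bridgehead carbons, C8 and C9, joined by three bridges of two atoms each: C5 and C2, C7 and C1, and the ring oxygen with the carbonyl carbon.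

The right-hand side has two bonds that the left-hand side lacks: C9-C1 and C8-C7. No bond is lost outright in either reaction as drawn. C1-C7 is triple on the left-hand side and double on the right-hand side. With the pyrone written in alternating double and single bonds, C9-C2 and C5-C8 drop to single bonds and C2-C5 rises to a double bond.

The one group that is changed stands on C1: a five-membered sulfur ring, attached through the carbon next to sulfur, in the 2-thienyl member, and a tert-butyl group in the tert-butyl member. On the left-hand side this group sits on an alkyne carbon, an atom whose bonds change. On the right-hand side it sits on the same atom, C1, which is now bonded to the bridgehead C9 and doubly bonded to C7.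

Two reaction energies within 1.0 kcal/mol of each other are too close to call; otherwise the more negative one is named as the lower; right-hand side less left-hand side, taken between the separate, relaxed molecules of the two sides: that is either member's reaction energy; structures are not part of the comparison: reactants and products are those optimised at B3LYP-D3(BJ)/def2-SVP for both levels; the four reaction energies are electronic energies, computed for the gas phase.

The reaction energies at B3LYP-D3(BJ)/def2-SVP are -34.3 kcal/mol (the 2-thienyl member) and -34.0 kcal/mol (the tert-butyl member); neither is named as the lower, since 0.3 kcal/mol is too close to call.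

At B3LYP-D3(BJ)/def2-TZVP, -26.8 kcal/mol is computed as the reaction energy of the 2-thienyl member, -25.2 kcal/mol as that of the tert-butyl member, so that the 2-thienyl member lies 1.6 kcal/mol lower.

Subtracting the 2-thienyl member's reaction energy from the tert-butyl member's gives the energy of a formal exchange: the tert-butyl member's reaction forwards, the 2-thienyl member's backwards.

The 2-thienyl member's reaction energy shifts by +7.5 kcal/mol between B3LYP-D3(BJ)/def2-SVP and B3LYP-D3(BJ)/def2-TZVP; the tert-butyl member's shifts by +8.8 kcal/mol; the difference was +0.3 kcal/mol and becomes +1.6 kcal/mol: a change of 1.3 kcal/mol.

From 315 reactions of this class 533 pairs were formed and counted: signs aside, the median is 7.0 kcal/mol for a reaction energy's shift and 0.5 kcal/mol for a difference's change, and 1.0 kcal/mol bounds the change in eight pairs out of ten; for the 414 pairs that can be ranked at B3LYP-D3(BJ)/def2-SVP, the ranking at B3LYP-D3(BJ)/def2-TZVP is the same in 377, reversed in none and too close to call in 37; the pairs counted for the class include this pair.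

If a further pair from the class is to be judged, carry the difference at B3LYP-D3(BJ)/def2-SVP over unchanged; eight times out of ten the difference at B3LYP-D3(BJ)/def2-TZVP lies within 1.0 kcal/mol of that; the ranking is kept in 377 of 414 ranked pairs; single reaction energies are shifted at least twice as much, 7.0 kcal/mol against 0.5 kcal/mol in the median; the accuracy of either level is not what these counts test.

Carried over unchanged, this pair's difference would be off by 1.3 kcal/mol, outside the 1.0 kcal/mol allowed; at B3LYP-D3(BJ)/def2-SVP no lower member can be named, while at B3LYP-D3(BJ)/def2-TZVP the 2-thienyl member lies lower.

How often such an estimate holds was counted on some computed cases of the class; for further cases it may hold less often.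

With the geometries unchanged, a better level, ωB97M-V/def2-TZVP, gives reaction energies of -36.5 kcal/mol for the 2-thienyl member and -35.0 kcal/mol for the tert-butyl member.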